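In `O[CH2:9]O.O=[C:8](O)[NH2:1]>>O=[C:8](O)[CH:9](O)O.[NH3:1]`, C9-C8 forms and H9-N1 forms; C9-H9 breaks and C8-N1 breaks. The steps of one class all share one pattern of changing bonds between the same elements; in this step a carbon-carbon bond forms, a hydrogen-nitrogen bond forms, a carbon-hydrogen bond breaks and a carbon-nitrogen bond breaks; the members are steps that start from two molecules, taken from a public data set and computed anew. The class takes in which changing bonds share an atom and leaves out all else in a structure; in size the members go up to 10 non-hydrogen atoms.

What is the molecule that gives up H9? The structure `O[CH2:9]O` is methanediol, with a single carbon in it. That carbon is C9, and it bears two hydroxyl groups and two hydrogens, H9 being one of the two.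

What is the molecule that gives up N1? The structure `[NH2:1][C:8](=O)O` is carbamic acid. Its one carbon, C8, bears a doubly bonded oxygen, a hydroxyl group and an amino group, and it carries no hydrogen. The nitrogen of that amino group is N1, which bears two hydrogens and has C8 as its one heavy neighbour.

Which atoms take part at the saddle point? The reacting atoms form a ring of four there, running C9, H9, N1, C8, with H9 placed between C9 and N1.

What is new in the products? In `O=[C:8](O)[CH:9](O)O`, the new bond C9-C8 joins a carboxylic acid carbon to a carbon bearing two hydroxyl groups and one hydrogen. N1 now bears three hydrogens, the former H9 among them, and is the nitrogen of ammonia, `N`.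

Electronic energies in the gas phase, barriers from the separated molecules; both levels on geometries from B3LYP-D3(BJ)/def2-SVP.

85.4 kcal/mol at M06-2X/def2-TZVP, 84.7 kcal/mol at ωB97M-V/def2-TZVP: this step's barrier moves by -0.7 kcal/mol between the two. Of its class 130 steps are computed alike: for them that move has a median of 0.0 kcal/mol, and eight of ten lie between -0.9 kcal/mol and +0.5 kcal/mol: this step lies inside that span. A small median move, 0.0 kcal/mol: the allowance is what to mind; the barrier at ωB97M-V/def2-TZVP of a next step computed alike is estimated by its barrier at M06-2X/def2-TZVP with the class's median added, give or take 0.9 kcal/mol: eight of ten or more of the counted steps lay inside. This step's own barriers, 85.4 kcal/mol at M06-2X/def2-TZVP and 84.7 kcal/mol at ωB97M-V/def2-TZVP, differ by 0.7 kcal/mol; with the median added the sum reads 85.4 kcal/mol and misses by 0.7 kcal/mol: within the allowance. This step is itself among the 130 steps counted.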